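`C[C@@H:8]1[CH:7]=[C:1](c2ccncc2)[CH2:3][C:5](=O)[O:9]1`

C3-C5 and C8-O9 are the two bonds to look at in `C[C@@H:8]1[CH:7]=[C:1](c2ccncc2)[CH2:3][C:5](=O)[O:9]1>>C/[CH:8]=[CH:7]\[C:1](c1ccncc1)=[CH2:3].O=[C:5]=[O:9]`.

The step drawn here, read from left to right, is a retro-hetero-Diels-Alder loss of carbon dioxide from a 3,6-dihydro-2-pyranone to a diene.

The reactant is a six-membered cyclic ester. Its ring oxygen O9 is bonded to the carbonyl carbon C5 and to C8. C5 also carries an exocyclic carbonyl oxygen and is bonded to the methylene carbon C3. C3 is attached to C1, and C1 is double-bonded to C7, which bears one hydrogen and is bonded to C8. C8 is a stereocentre, carrying a methyl group and one hydrogen. C1 carries a pyridine ring, attached through the ring carbon opposite the nitrogen. The product side holds two molecules. One is carbon dioxide, made up of C5, O9 and the carbonyl oxygen. The other is an open-chain diene with C3, C1, C7 and C8 in a row, a terminal methylene at C3 and the methyl group at C8. C3-C5 breaks and C8-O9 breaks. No pair of atoms unbonded in the reactant is bonded in the products. C3-C1 rises to a double bond, C7-C8 rises to a double bond, and O9-C5 rises to a double bond, while C1-C7 drops to a single bond. Across C7-C8 the methyl group and C1 stand cis as drawn.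

One set of geometries, optimised at B3LYP-D3(BJ)/def2-SVP, serves both levels; the comparison is of electronic energies in the gas phase; a reaction energy is the difference between the separate, relaxed molecules of the two sides. This step's reaction energy reads 6.5 kcal/mol at B3LYP-D3(BJ)/def2-SVP and 0.2 kcal/mol at B3LYP-D3(BJ)/def2-TZVP; that is a shift of -6.3 kcal/mol. In this class, with 492 steps counted, the median shift is -6.4 kcal/mol and eight of ten fall between -7.1 kcal/mol and -5.9 kcal/mol; among those counted, this step lies inside that span. On a further step of the class, the class's rule gives its reaction energy at B3LYP-D3(BJ)/def2-TZVP as the one at B3LYP-D3(BJ)/def2-SVP less 6.4 kcal/mol, give or take 0.7 kcal/mol, as far as that span reaches from the median; that margin is on the change of level alone. On this step: 6.5 kcal/mol less 6.4 kcal/mol gives 0.1 kcal/mol, against 0.2 kcal/mol at B3LYP-D3(BJ)/def2-TZVP, a gap of 0.1 kcal/mol, inside the margin.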